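Which bonds have to be made and broken in `O=[C:5]1[CH2:8][CH:6]=[C:7](Cl)[C@H:4](c2ccccc2)[O:9]1>>O=[C:5]=[O:9].Cl/[C:7]([CH:6]=[CH2:8])=[CH:4]\c1ccccc1`?

As drawn, from left to right, this step is a retro-hetero-Diels-Alder loss of carbon dioxide from a 3,6-dihydro-2-pyranone to a diene.

Two bonds break, C8-C5 and C4-O9. No pair of atoms that is unbonded in the reactant becomes bonded in a product. C8-C6 rises to a double bond. C7-C4 rises to a double bond. O9-C5 rises to a double bond. C6-C7 drops to a single bond.

The reactant is a six-membered cyclic ester with one chlorine and one phenyl group on its ring. Its ring oxygen O9 is bonded to the carbonyl carbon C5 and to C4. C4 carries the phenyl group and one hydrogen and is a stereocentre. C7 carries the chlorine and is doubly bonded to C6, and C8 is a methylene group between C5 and C6.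

Two molecules stand on the product side. One is carbon dioxide, in which C5 holds O9 and the carbonyl oxygen of the ester. The other is an open-chain diene with C8 as its methylene end, the chlorine on C7 and the phenyl group on C4. C4 is a stereocentre no longer, and the chlorine and the phenyl group stand cis across C7-C4.

The energies are electronic, in the gas phase; only the level of the energy changes: the geometries are those of B3LYP-D3(BJ)/def2-SVP; by reaction energy is meant the difference between the separate, relaxed molecules of the two sides.

For this step the calculation gives a reaction energy of -8.4 kcal/mol at B3LYP/def2-SVP and of -2.1 kcal/mol at B3LYP-D3(BJ)/def2-SVP; the shift is +6.3 kcal/mol.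

Among the 492 steps counted for this class, the median shift is +4.3 kcal/mol and eight of ten fall between +3.6 kcal/mol and +5.9 kcal/mol; this step is among those counted and lies over that span.

With a further step of this class in hand, add 4.3 kcal/mol to its reaction energy at B3LYP/def2-SVP to estimate the one at B3LYP-D3(BJ)/def2-SVP, usually to within 1.6 kcal/mol, that span's farthest reach from its median; the margin is on the shift between the two levels alone, not on how accurate either level is.

Worked on this step, -8.4 kcal/mol plus 4.3 kcal/mol makes -4.1 kcal/mol, against -2.1 kcal/mol at B3LYP-D3(BJ)/def2-SVP, 2.0 kcal/mol away, outside the margin.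

How often such an estimate holds was counted on some computed cases of the class; for further cases it may hold less often.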